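What happens to the atoms in `[CH3:2][OH:8].COC(=O)C[N:1]=[CH2:5]>>[CH2:2]=[O:8].COC(=O)C[NH:1][CH3:5]`, and how high is the barrier of this step?

In the alcohol, C2 carries three hydrogens, H2 among them, and a single bond to O8, and O8 carries H8. No further group sits on either atom. In the imine, C5 is a methylene end, doubly bonded to N1 and bearing nothing but its two hydrogens. N1 has one further neighbour, a methylene carbon, and that carbon is bonded to the carbonyl carbon of the methyl ester group. So the ester group stands one carbon away from N1, and C5 has no substituent at all.

Now the right side of the arrow. C2 and O8 appear there as formaldehyde, and C2 has kept two of its three hydrogens. C5 appears as a methyl group on N1, and N1 now carries a hydrogen, so the imine has become a secondary amine. The two sides then give the account of the bonds. H2-C2 breaks and H2-C5 forms; O8-H8 breaks and H8-N1 forms. C2-O8 rises to a double bond, and C5-N1 drops to a single bond. No bond between two heavy atoms forms or breaks. The alcohol thus hands two hydrogens to the imine, one from carbon to carbon and one from oxygen to nitrogen, and all six changes belong to this single step. What remains is the height of its saddle point.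

No structure was relaxed in a solvent: each number there rests on single points at the gas-phase geometries and is set against the gas phase; energies are electronic, at B3LYP-D3(BJ)/def2-SVP, the barrier counted from the complex of the two partners; 0.5 kcal/mol or less counts as about the same. The calculation finds a barrier of 28.9 kcal/mol in the gas phase. The atoms that change partners in this step are H2 and H8. Acetonitrile lowers the barrier by 0.3 kcal/mol in the conductor-like model and lowers it by 0.7 kcal/mol in SMD: the first counts as about the same as in the gas phase. The methyl ester group carries none of the six bonds that change. Toluene lowers the barrier by 0.2 kcal/mol in the conductor-like model and lowers it by 0.2 kcal/mol in SMD: both count as about the same as in the gas phase. In the conductor-like model the barrier comes out about the same in acetonitrile and in toluene: 0.1 kcal/mol apart. Charges are IAO charges. The named atoms are C2, H2, O8 and H8 of the alcohol and N1 and C5 of the imine, where H2-C2 and O8-H8 break, H2-C5 and H8-N1 form, C2-O8 rises to a double bond and C5-N1 drops to a single bond. At the transition state the named atoms bear 0.12 e less charge, signs aside, than at the reactant end of the path. Take 100 steps computed alike whose named atoms bear over 0.10 e less charge, signs aside, at the transition state: acetonitrile in the conductor-like model lowers the barrier in 30 of them, leaves it about the same in 35 and raises it in 35; this step is among the 35 with about the same barrier; in SMD acetonitrile lowers this step's barrier. This step's gas-phase barrier is better taken from ωB97M-V/def2-TZVP, which on the same geometries gives 35.9 kcal/mol.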